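The step `C[Si](C)(C)CC[c:6]1[n:2][n:9][n:3](C)[n:5]1>>C[Si](C)(C)CC[C:6]#[N+:5][N-:3]C.[N:9]#[N:2]` starts from a five-membered ring of one carbon and four nitrogens. C6 bears a two-carbon chain that ends in a trimethylsilyl group, and its ring neighbours are N2 and N5. N3 bears a methyl group, and its ring neighbours are N5 and N9. N5 therefore stands between the two substituted ring atoms, while N2 and N9 form the unsubstituted side of the ring.

Reading across the arrow, two bonds break: C6-N2 and N3-N9. The N2 and N9 pair leaves as a separate molecule, in which N9-N2 is drawn as a triple bond. The remaining atoms form an open chain, C6, N5, N3. C6 keeps its side chain and N3 keeps its methyl group. In that chain C6-N5 is drawn as a triple bond, N5 has a formal positive charge and N3 a formal negative charge.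

As drawn, from left to right, this step is a loss of dinitrogen from a 2,5-disubstituted tetrazole to a nitrile imine.

The saddle point and the minima on both sides were optimised at B3LYP-D3(BJ)/def2-SVP. The other two levels, M06-2X/6-31G(d) and PBE0-D3(BJ)/def2-SVP, are single points on those geometries. How high is the saddle point above the reactant at each level, and how far apart are the two sides of the arrow? By how much does each number differ from level to level?

Unless something else is named, an energy here is an electronic energy at B3LYP-D3(BJ)/def2-SVP in the gas phase, and a barrier is counted from the reactant at its lowest located minimum. For the optimised saddle point, the calculation finds a barrier of 45.1 kcal/mol in electronic energy above the reactant at its lowest located minimum at B3LYP-D3(BJ)/def2-SVP in the gas phase. A single point on the same structures yields a barrier of 52.6 kcal/mol in electronic energy above the reactant at its lowest located minimum at M06-2X/6-31G(d)//B3LYP-D3(BJ)/def2-SVP in the gas phase. The remaining single point yields a barrier of 53.8 kcal/mol in electronic energy above the reactant at its lowest located minimum at PBE0-D3(BJ)/def2-SVP//B3LYP-D3(BJ)/def2-SVP in the gas phase.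

Now the two sides of the arrow, with `C[N-][N+]#CCC[Si](C)(C)C` and `N#N` as the separated products of `Cn1nnc(CC[Si](C)(C)C)n1`. Their optimised minima give a reaction energy of 29.5 kcal/mol in electronic energy between the separate, relaxed molecules of the two sides at B3LYP-D3(BJ)/def2-SVP in the gas phase. The corresponding single points yield a reaction energy of 33.4 kcal/mol in electronic energy between the separate, relaxed molecules of the two sides at M06-2X/6-31G(d)//B3LYP-D3(BJ)/def2-SVP in the gas phase. The last single point on these minima comes to a reaction energy of 39.8 kcal/mol in electronic energy between the separate, relaxed molecules of the two sides at PBE0-D3(BJ)/def2-SVP//B3LYP-D3(BJ)/def2-SVP in the gas phase.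

What remains is the size of each difference for the saddle point, counted from the level of the optimisation. Going from B3LYP-D3(BJ)/def2-SVP to M06-2X/6-31G(d)//B3LYP-D3(BJ)/def2-SVP, in electronic energy in the gas phase, raises the barrier, counted from the reactant at its lowest located minimum, by 7.5 kcal/mol. In the same way, going from B3LYP-D3(BJ)/def2-SVP to PBE0-D3(BJ)/def2-SVP//B3LYP-D3(BJ)/def2-SVP, in electronic energy in the gas phase, raises the barrier, counted from the reactant at its lowest located minimum, by 8.7 kcal/mol. Outside that comparison, ωB97M-V/def2-TZVP, which benchmarks usually find more accurate, gives this step a reaction energy of +29.6 kcal/mol on the same geometries. ωB97M-V/def2-TZVP also gives this step a barrier of 51.7 kcal/mol, though there it is not clearly the better level.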